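`CC(C)[C:3]#[N+:6][N-:8][C:4](c1ccccc1)=[O:7]`

An isopropyl group on C3 and a phenyl group on C4 are the two substituents at the reacting atoms in `CC(C)[C:3]#[N+:6][N-:8][C:4](c1ccccc1)=[O:7]>>CC(C)[c:3]1[n:6][n:8][c:4](-c2ccccc2)[o:7]1`. As drawn, from left to right, this step is a ring closure of an N-acyl nitrile imine to a 1,3,4-oxadiazole.

The reactant is an open chain of five labelled atoms, C3, N6, N8, C4 and O7. At one end of the chain, C3 carries the isopropyl group through a single bond and is joined to N6 by a triple bond; it bears no hydrogen. N6 carries the formal positive charge and its neighbour N8 the formal negative charge, and neither nitrogen bears a hydrogen or any group outside the chain. The two formal charges stand on adjacent atoms, and the molecule as a whole is neutral. N8 is singly bonded to C4, the carbonyl carbon, and the phenyl group stands on C4 outside the chain. At the other end, O7 is bonded to C4 alone, by a double bond.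

One bond forms: C3-O7 joins the two ends of the chain, and no bond breaks. Three bonds change their order as drawn. C3-N6 drops from a triple to a double bond, C4-O7 drops to a single bond, and N8-C4 rises to a double bond. The product carries no formal charges and holds a new five-membered ring of two carbons, two nitrogens and one oxygen. In that ring, C3 bears the isopropyl group, C4 bears the phenyl group, and O7 bridges the two carbons.

The geometries come from B3LYP-D3(BJ)/def2-SVP; the barriers, electronic energies in the gas phase, count from the reactant at its lowest located minimum. From B3LYP-D3(BJ)/def2-SVP to B3LYP-D3(BJ)/def2-TZVP this step's barrier goes from 6.1 kcal/mol to 5.9 kcal/mol: by -0.2 kcal/mol. In its class, 97 steps computed alike, the same change comes to -0.2 kcal/mol in the median and to between -0.9 kcal/mol and -0.1 kcal/mol in eight of ten: this step lies inside that span. Between B3LYP-D3(BJ)/def2-SVP and B3LYP-D3(BJ)/def2-TZVP the class's median move is small, -0.2 kcal/mol: on a next step of this class computed alike it is the allowance that counts: 0.7 kcal/mol around the barrier at B3LYP-D3(BJ)/def2-SVP with the median added, as in eight of ten or more of these steps. For this step too the sum came within the allowance: 5.9 kcal/mol, 0.0 kcal/mol from its barrier at B3LYP-D3(BJ)/def2-TZVP; without the median added the miss is 0.2 kcal/mol; this step is itself among the 97 steps counted.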